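What barrier does this silyl nitrile face in its one step, what does the transition state look like, and how close did a blind forecast come?

Let us take this slowly, and start with what the forecaster had in front of it. The forecaster could see the structures, the bonds that change and the level of theory, and it could see no number from the calculation. The drawing it worked from is `CC(C)C[Si:6](C)(C)[CH2:7][C:5]#[N:3]>>CC(C)C[Si:6](C)(C)[N:3]=[C:5]=[CH2:7]`. As drawn, from left to right, this step is a 1,3 shift of silicon from carbon to nitrogen in alpha-silyl nitriles. Read the left side with care. Si6 carries two methyl groups and an isobutyl group, and its fourth bond goes to C7, the methylene carbon attached to the cyano group. On the right side, Si6 keeps its three alkyl groups and is bonded to N3. C7, C5 and N3 stay joined in the same order on both sides, so the silyl group is what travels across them. Si6-N3 forms and Si6-C7 breaks. C7-C5 rises to a double bond, and C5-N3 goes from triple to double.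

Now follow the forecaster's reasoning. The forecaster pictured silicon bridging the two ends of the cyanomethyl group at the transition state. It reasoned that a large silicon atom with low-lying empty orbitals would tolerate such bridging. The forecaster argued that the nitrogen lone pair would coordinate silicon from the start and would lower the cost. The forecaster reasoned that the linear nitrile would have to twist, and that strong bonds would partly break before the new bonding was complete. From these two effects the forecaster inferred a figure for the barrier. The forecaster assumed that the product would lie close to the nitrile in energy, and it concluded that the transition state should sit near the middle of the path. The forecaster expected Si6-C7 to be stretched beyond its normal length. It expected Si6-N3 to be the shorter of the two at the transition state, since silicon-nitrogen bonds should be intrinsically shorter and the nitrogen lone pair should engage early. The forecaster guessed a figure for each of these two lengths.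

Now we can go through the calculation one item at a time, beginning with the geometry. For the bond that breaks, the optimised structures have Si6-C7 measuring 1.93 Å at the reactant end of the path and Si6-C7 measuring 2.44 Å at the transition state. The forecast of 2.25 Å for Si6-C7 is 0.19 Å shorter than the calculated value. The new bond appears in the calculation with Si6-N3 measuring 1.78 Å at the product end of the path and Si6-N3 measuring 2.36 Å at the transition state. The forecast of 2.10 Å for Si6-N3 is 0.26 Å shorter than the calculated value.

Lengths alone give only part of the look of the saddle point, so we turn to the bonding. For that question, by bond order is meant the Wiberg bond order in the IAO basis, by charge the IAO charge, at B3LYP-D3(BJ)/def2-SVP. The computed structure has an Si6-N3 bond order of 0.18 at the transition state and an Si6-C7 bond order of 0.23. Within the cyanomethyl unit it has a C7-C5 bond order of 1.30 and a C5-N3 bond order of 2.36. Si6-N3 stands at 20% of its change in bond order, and Si6-C7 stands at 74% of its change in bond order. The two forming and breaking bonds have made 47% of their change in bond order on average, with a synchronicity of 0.43 at the transition state. The blind forecast that the transition state would be central holds: the transition state is central. At the transition state, Si6-C7 is further along than Si6-N3. The path runs in one stage.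

That leaves the energies, and one convention applies to them: energies are given in electronic energy at ωB97M-V/def2-TZVP//B3LYP-D3(BJ)/def2-SVP in the gas phase and a barrier is counted from the minimum at the reactant end of the path, unless something else is named. For the overall change, the calculation arrives at a reaction energy that comes to 9.2 kcal/mol between the minima at the two ends of the path, in electronic energy at ωB97M-V/def2-TZVP//B3LYP-D3(BJ)/def2-SVP in the gas phase. At this level, the calculation puts the product further above the nitrile than was forecast. For the climb itself, it arrives at a barrier that comes to 51.9 kcal/mol above the minimum at the reactant end of the path, in electronic energy at ωB97M-V/def2-TZVP//B3LYP-D3(BJ)/def2-SVP in the gas phase. The blind forecast of 33.0 kcal/mol for the barrier in electronic energy above the minimum at the reactant end of the path at ωB97M-V/def2-TZVP//B3LYP-D3(BJ)/def2-SVP in the gas phase lies 18.9 kcal/mol under the calculated value.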